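`O=[C:5]1[NH:2][CH2:9]C[CH2:1]1`

Let us start with the bonds on the board. C9-H9 breaks and C1-H1 breaks, and H1-H9 forms, so the two hydrogen atoms leave as one molecule, `[H][H]`. Our starting material is `O=[C:5]1[NH:2][CH2:9]C[CH2:1]1`, a five-membered ring that holds the nitrogen N2 and the carbonyl carbon C5. C1 is the ring carbon next to C5, and C9 is the ring carbon next to N2, with one methylene group between C1 and C9. What remains of the ring is drawn as `[O-][C:5]1=[CH:1]C[CH:9]=[NH+:2]1`. In that drawing C9-N2 rises to a double bond. C5-C1 rises to a double bond as well, and the bond from C5 to the oxygen drops to a single bond. The oxygen on C5 now carries a negative formal charge and N2 a positive one, while N2 keeps its hydrogen.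

The whole step, written out, is `O=[C:5]1[NH:2][CH2:9]C[CH2:1]1>>[H][H].[O-][C:5]1=[CH:1]C[CH:9]=[NH+:2]1`. We have a saddle point for it, with the minima on both sides, all optimised at B3LYP-D3(BJ)/def2-SVP. On those geometries we also have single points at two other levels.

What do we want to know? How high is the barrier for pushing out the two hydrogens? And how does that number differ once we change the level and keep the structures as they are?

Before any energy goes on the board, we fix our convention: what follows is electronic energy at B3LYP-D3(BJ)/def2-SVP in the gas phase wherever nothing else is named, with each barrier counted from the minimum at the reactant end of the path.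

We take the differences between levels before the barriers themselves. We begin with the neighbour of the geometry's own level. Here going from B3LYP-D3(BJ)/def2-SVP to B3LYP/def2-SVP//B3LYP-D3(BJ)/def2-SVP, in electronic energy in the gas phase, raises the barrier, counted from the minimum at the reactant end of the path, by 2.0 kcal/mol.

Then we turn to the third level, which differs in both parts of its name. For this saddle point, going from B3LYP-D3(BJ)/def2-SVP to M06-2X/def2-TZVP//B3LYP-D3(BJ)/def2-SVP, in electronic energy in the gas phase, raises the barrier, counted from the minimum at the reactant end of the path, by 5.5 kcal/mol.

Now we write the barriers themselves side by side, in the same order of levels. In the calculation, the barrier in electronic energy above the minimum at the reactant end of the path in the gas phase, always with the saddle point and the minima on both sides as optimised at B3LYP-D3(BJ)/def2-SVP, comes to 80.5 kcal/mol at B3LYP-D3(BJ)/def2-SVP, 82.5 kcal/mol at B3LYP/def2-SVP and 86.0 kcal/mol at M06-2X/def2-TZVP.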